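What could the forecaster see? The drawn structures and the list of bonds that change. What lay hidden? Every number of the calculation. The drawing alone deserves a careful look, then, since anything beyond it has to be argued.

The reactant `COC[C@@H:6]1[CH:2]=[CH:3][CH2:1][C:4](=O)[O:7]1` is a six-membered lactone with a methoxymethyl group on its ring. Going round the ring one meets C6, C2, C3, C1, C4 and O7. C6 bears the methoxymethyl group, C2 and C3 share the double bond, C1 is a methylene, and C4 is the carbonyl carbon. The products are the diene `[CH2:1]=[CH:3]/[CH:2]=[CH:6]\COC` and carbon dioxide `O=[C:4]=[O:7]`. C1-C4 and C6-O7 break. C1-C3 rises to a double bond, C2-C6 rises to a double bond, O7-C4 rises to a double bond, and C3-C2 drops to a single bond.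

Three things have to be known: the height of the barrier, the two lengths at the saddle point, and where the saddle point stands on the path. The forecaster reasoned that the step would be a cycloreversion with both bonds breaking at once. It reasoned that six electrons moving round the ring would keep the barrier beneath the cost of breaking either bond alone. The forecaster argued that stretching two strong bonds would still exact a price.

How would the two breaking bonds differ? The forecaster pictured C6-O7 as a polar bond whose oxygen would carry electron density toward the forming carbon dioxide. C6 should take on some cationic character, tolerated by incipient allylic conjugation with C2 and C3. The forecaster expected C1-C4, a nonpolar bond, to stretch less in fractional terms. It reasoned that a bond longer at the start would still stand at the greater absolute distance. The forecaster concluded that the bond extensions would make the transition state central.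

Each of these claims needs a number. What does the step cost? An energy needs its terms stated: what follows is electronic energy at M06-2X/def2-TZVP on geometries from B3LYP-D3(BJ)/def2-SVP in the gas phase wherever nothing else is named, with each barrier counted from the reactant at its lowest located minimum. Between the two ends of the step stands a reaction energy of 5.1 kcal/mol in electronic energy between the separate, relaxed molecules of the two sides at M06-2X/def2-TZVP//B3LYP-D3(BJ)/def2-SVP in the gas phase.

What does a continuum around the molecule do to the barrier? Going from the gas phase to a conductor-like polarizable continuum model of acetonitrile at B3LYP-D3(BJ)/def2-SVP, in electronic energy, lowers the barrier, counted from the reactant at its lowest located minimum, by 2.1 kcal/mol. Going from the gas phase to a conductor-like polarizable continuum model of toluene at B3LYP-D3(BJ)/def2-SVP, in electronic energy, lowers the barrier, counted from the reactant at its lowest located minimum, by 1.1 kcal/mol.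

How much hangs on the choice of method? Five treatments can be set side by side: on the geometries optimised at B3LYP-D3(BJ)/def2-SVP, the saddle point's and those of the minima on both sides, the barrier in electronic energy above the reactant at its lowest located minimum in the gas phase comes to 45.7 kcal/mol at B3LYP-D3(BJ)/def2-SVP, 43.7 kcal/mol at B3LYP-D3(BJ)/6-31G(d), 52.7 kcal/mol at M06-2X/6-311+G(d,p), 52.3 kcal/mol at ωB97M-V/def2-TZVP and 53.4 kcal/mol at M06-2X/def2-TZVP. The blind forecast of 42.0 kcal/mol for the barrier in electronic energy above the reactant at its lowest located minimum at M06-2X/def2-TZVP//B3LYP-D3(BJ)/def2-SVP in the gas phase lies 11.4 kcal/mol under the calculated value.

Next comes the saddle point itself, where the question is how far each breaking bond has stretched from its starting distance. The path starts with a C1-C4 distance of 1.52 Å at the reactant end of the path, and the saddle point has a C1-C4 distance of 1.79 Å at the transition state. The forecast of 2.28 Å for C1-C4 is 0.49 Å longer than the calculated value.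

The bond to oxygen needs the same two numbers. The path starts with a C6-O7 distance of 1.43 Å at the reactant end of the path, and the saddle point has a C6-O7 distance of 2.21 Å at the transition state. On this bond, the forecast of 2.02 Å for C6-O7 is 0.19 Å shorter than the calculated value.

A length tells how far two atoms stand apart; how much bond remains between them takes another measure: bond orders are Wiberg bond orders in the IAO basis and charges are IAO charges, at B3LYP-D3(BJ)/def2-SVP. The two breaking bonds stand at a C1-C4 bond order of 0.59 at the transition state and a C6-O7 bond order of 0.25. Along the carbon chain that becomes the diene, the calculation finds a C1-C3 bond order of 1.31, a C2-C6 bond order of 1.45 and a C3-C2 bond order of 1.44. The unit leaving as carbon dioxide has an O7-C4 bond order of 1.52.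

How far has each breaking bond come on its way? C1-C4 has covered 39% of the way to its product bond order, and C6-O7 has covered 73% of the way to its product bond order. On average the two breaking bonds stand at 56% of their change in bond order. The two bonds taken as a pair have a synchronicity of 0.69 at the transition state. As to where the saddle point stands on the path, the blind forecast that the transition state would be central holds: the saddle point is central.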